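A: The forecaster's first thought on seeing `[H]/N=[C:7](\C)[C:6](=C)[N:5]=[C:3]=C` and `[H]/N=[C:7](\C)[N+:5]([C-:3]=C)=[C:6]=C` was that the imidoyl carbon C7 should hop from C6 to the neighbouring nitrogen N5. It pictured C7 bridging the two atoms in a three-membered arrangement.

B: And as drawn, what changes?

A: C6-C7 breaks and C7-N5 forms. In the product N5 carries a formal positive charge and is bonded to three carbons. C3 carries the formal negative charge.

B: What did the forecaster make of that charge pattern?

A: The forecaster reasoned that a charge-separated product should lie above the neutral reactant. From that it expected a saddle point shifted toward the product side. It thought the breaking bond would be stretched a good deal by then, and that the forming bond would stand only somewhat beyond a normal single bond.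

B: And the height of the climb?

A: The forecaster argued that a strong carbon-carbon sigma bond would have to be partly given up before the new bond could pay for it. It expected the cost of separating charge to come on top. It also thought that the imine nitrogen and the methyl group on C7 could steady some positive character on the migrating carbon.

B: Then let us go through the saddle point. Is it one event?

A: Yes, the path has a single stage, and the calculation gives a single imaginary frequency of 582i cm-1. The reacting atoms C6, C7 and N5 make the ring of three.

B: How long is the new bond there?

A: The calculation gives C7-N5 measuring 1.62 Å at the transition state, against C7-N5 measuring 1.47 Å at the product end of the path. On this length: the blind forecast of 1.72 Å for C7-N5 at the transition state was 0.10 Å too long, which counts as a hit.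

B: And the bond being given up?

A: It starts with C6-C7 measuring 1.51 Å at the reactant end of the path, and the calculation then finds C6-C7 measuring 1.88 Å at the transition state. On this length: the forecast of 2.08 Å for C6-C7 was 0.20 Å too long.

B: Lengths are one measure. What do the bond orders say?

A: A word on terms: by bond order is meant the Wiberg bond order in the IAO basis, by charge the IAO charge, at B3LYP-D3(BJ)/def2-SVP. The calculation gives a bond order of 0.61 for C7-N5 at the transition state and a bond order of 0.43 for C6-C7.

B: How does that translate into progress?

A: For the new bond, C7-N5 has covered 65% of the way to its product bond order. For the old one, C6-C7 has covered 57% of the way to its product bond order. As a mean, on average the two forming and breaking bonds stand at 61% of their change in bond order.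

B: Where does that put the saddle point along the path?

A: On its position: the blind forecast that the transition state would be late holds: the saddle point is late.

B: Which stretch carries the motion across the top?

A: In the calculation, of the stretching of the two forming and breaking bonds in the imaginary mode, C6-C7 makes up 57%, and of the stretching of the two forming and breaking bonds in the imaginary mode, C7-N5 makes up 43%.

B: What of the neighbouring bonds on nitrogen?

A: The calculation gives a bond order of 1.71 for N5-C3 at the transition state and a bond order of 1.10 for C6-N5.

B: And the nitrogen's charge on the way?

A: The calculation assigns a charge of -0.21 e on N5 at the reactant end of the path and a charge of -0.04 e on N5 at the transition state.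

B: Now the energies. How are they counted?

A: By this convention: barriers are counted from the minimum at the reactant end of the path; unless something else is named they are given in electronic energy, in the gas phase, at M06-2X/def2-TZVP//B3LYP-D3(BJ)/def2-SVP.

B: Where does the product sit?

A: The calculation gives a reaction energy in electronic energy between the minima at the two ends of the path at M06-2X/def2-TZVP//B3LYP-D3(BJ)/def2-SVP in the gas phase that comes to 68.2 kcal/mol.

B: And how high is the top?

A: The calculation gives a barrier of 90.3 kcal/mol in electronic energy above the minimum at the reactant end of the path at M06-2X/def2-TZVP//B3LYP-D3(BJ)/def2-SVP in the gas phase. On the barrier: the blind forecast of 48.0 kcal/mol for the barrier in electronic energy above the minimum at the reactant end of the path at M06-2X/def2-TZVP//B3LYP-D3(BJ)/def2-SVP in the gas phase was 42.3 kcal/mol too low.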